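`CC[N+:5](=[CH2:6])[O-:3].FC(F)[C:9]#[CH:8]>>CC[N:5]1[CH2:6][C:9](C(F)F)=[CH:8][O:3]1`

`CC[N+:5](=[CH2:6])[O-:3].Clc1cccc([C:9]#[CH:8])c1>>CC[N:5]1[CH2:6][C:9](c2cccc(Cl)c2)=[CH:8][O:3]1`

Read from left to right, both reactions drawn here are of one class: each is a 1,3-dipolar cycloaddition of a nitrone to an alkyne.

Same in both: the nitrone, with N5 carrying an ethyl group and the formal positive charge, a double bond to the methylene carbon C6 and a single bond to O3, which carries the formal negative charge. The difluoromethyl member and the 3-chlorophenyl member each pair it with a terminal alkyne, C9 triple-bonded to C8, with one hydrogen on C8. The bond changes are the same too: C6-C9 forms and O3-C8 forms, two new bonds, and no drawn bond breaks. C6-N5 drops to a single bond, and C9-C8 is a double bond in the product. The one thing changed is the group on C9. In the difluoromethyl member it is a difluoromethyl group, its carbon bearing two fluorines and one hydrogen. In the 3-chlorophenyl member it is a benzene ring joined through one ring carbon, with chlorine meta to that joint. Either way the group sits directly on C9, an atom that gains a bond. Each product is a neutral five-membered ring, running O3, N5, C6, C9, C8 and back to O3, with the ethyl group on N5 and the varied group on C9.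

Each structure is the one optimised in the gas phase, with the solvent model added by a single-point calculation; gaps of 1.0 kcal/mol or less are left uncalled; the zero of both barriers is the separated molecules; all barriers here are electronic energies from one level, B3LYP-D3(BJ)/def2-SVP.

In the gas phase, the difluoromethyl member has a barrier of 3.5 kcal/mol and the 3-chlorophenyl member one of 8.8 kcal/mol, a gap of 5.3 kcal/mol with the difluoromethyl member as the lower.

For the difluoromethyl member the barrier in a conductor-like polarizable continuum model of toluene is 5.3 kcal/mol, for the 3-chlorophenyl member it is 10.5 kcal/mol; the difluoromethyl member's is the lower by 5.2 kcal/mol.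

The change from the gas phase to the conductor-like model of toluene moves the difluoromethyl member's barrier by +1.8 kcal/mol and the 3-chlorophenyl member's by +1.7 kcal/mol; the 3-chlorophenyl member's barrier less the difluoromethyl member's makes a gap of +5.3 kcal/mol before the change and of +5.2 kcal/mol after, a move of 0.1 kcal/mol.

With 266 pairs of 274 reactions of this class counted, the same change of medium moves a barrier by 2.2 kcal/mol in the median and a pair's gap by 0.2 kcal/mol, sizes without sign; eight of ten gaps move by 0.4 kcal/mol or less; of the 183 pairs whose gap is called in the gas phase, the order in the conductor-like model of toluene is the same in 173, the reverse in none and too close to call in 10; the count takes in this pair too.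

Where a further pair of the class comes in, the gap in the gas phase stands for the gap in the conductor-like model of toluene, give or take 0.4 kcal/mol in eight cases of ten; a barrier by itself moves by 2.2 kcal/mol in the median, at least twice as far as a gap (0.2 kcal/mol); these numbers leave aside how near the continuum model comes to the truth.

The gap of this pair moves by 0.1 kcal/mol, which lies within the 0.4 kcal/mol that covers eight cases of ten; and the order stands: the lower barrier is the difluoromethyl member's in the gas phase and in the conductor-like model of toluene.

How often such an estimate holds was counted on some computed cases of the class; for further cases it may hold less often.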